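Which bonds change when this ether rearranges, and how high is the climb?

Begin with the groups on the reacting atoms, as drawn: `C/[CH:8]=[CH:5]/[CH2:6][O:11][c:3]1[cH:4][cH:2][c:10](-c2ccco2)[cH:9][cH:12]1>>C[C@H:8]([CH:5]=[CH2:6])[C@H:4]1[C:3](=[O:11])[CH:12]=[CH:9][C:10](c2ccco2)=[CH:2]1`. On the left, C8 carries a methyl group and a double bond to C5. C5 is bonded to C6, and C6 is bonded to O11. O11 sits on the ring carbon C3. Next to C3 stands the ring carbon C4, which carries one hydrogen. Across the ring from C3, C10 carries the furyl group.

Comparing the two sides, C4-C8 forms and O11-C6 breaks. C3-O11 and C6-C5 each rise to a double bond, while C5-C8 and C4-C3 each drop to a single bond. In the ring, C2-C10 and C9-C12 each rise to a double bond, and C4-C2 drops to a single bond.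

The step drawn here, read from left to right, is a Claisen-type [3,3]-sigmatropic rearrangement of an allyl vinyl or allyl aryl ether, sulfide or amine.

The forecaster reasoned that bond formation at C4 would be costly for the ring. The forecaster thought that the oxygen could develop carbonyl character and that O11-C6 should therefore change before C4-C8. The forecaster judged that the cost at C4 would push the transition state later and that the weak carbon-oxygen bond would pull it earlier, so that it should stand central. The forecaster expected one transition state with no intermediate. The forecaster argued that the methyl group on C8 and the furyl group on C10 should place the barrier at the lower end of its range.

Now for the calculation. Throughout what comes, energies are given in electronic energy at B3LYP-D3(BJ)/def2-SVP in the gas phase and a barrier is counted from the minimum at the reactant end of the path, unless something else is named. For the bonds, charges are IAO charges and bond orders are Wiberg bond orders in the IAO basis.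

Look at O11-C6 and C4-C8 on the way up: 26% into the stretch of the path in which the bonds change, the electronic energy at B3LYP-D3(BJ)/def2-SVP in the gas phase stands at 25.2 kcal/mol above the minimum at the reactant end of the path; C4-C8 is 2.54 Å long (bond order 0.10), O11-C6 is 1.85 Å long (0.60).

Where does the transition state lie? The transition state comes at 56% of the stretch of the path in which the bonds change. As to its character, the blind forecast that the transition state would be central holds: at the transition state the two forming and breaking bonds stand, on average, at 57% of their change in bond order; under 40% counts as early and over 60% as late, so it is central; the per cent of the stretch measures something else, the place on the way. Its shape is a chair, with six of the labelled atoms in the ring.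

Do O11-C6 and C4-C8 change together or one after the other? The blind forecast that O11-C6 would change before C4-C8 along the path holds: along the path O11-C6 changes before C4-C8. The two marks on the path are these: O11-C6 has made half of its change by 35% of the stretch of the path in which the bonds change, and C4-C8 has made half of its change by 66% of that stretch. The blind forecast that the path would run in one stage holds: the path has a single stage.

How high is the top? The calculation gives a 39.3 kcal/mol barrier at ωB97M-V/def2-TZVP//B3LYP-D3(BJ)/def2-SVP in the gas phase, in electronic energy, above the minimum at the reactant end of the path, and the path itself has a 33.0 kcal/mol barrier at B3LYP-D3(BJ)/def2-SVP in the gas phase, in electronic energy, above the minimum at the reactant end of the path. The blind forecast of 32.0 kcal/mol for the barrier in electronic energy above the minimum at the reactant end of the path at B3LYP-D3(BJ)/def2-SVP in the gas phase proved 1.0 kcal/mol too low, which counts as a hit.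

Now return to C4-C8 and O11-C6 on the far side of the top: 74% into the stretch of the path in which the bonds change, the electronic energy at B3LYP-D3(BJ)/def2-SVP in the gas phase stands at 30.7 kcal/mol above the minimum at the reactant end of the path; C4-C8 is 2.02 Å long (bond order 0.57), O11-C6 is 2.41 Å long (0.10).

At 74% of that stretch the path is not yet at its end: the energy there lies 15.3 kcal/mol above the minimum at the product end of the path. The whole step comes with a 15.4 kcal/mol reaction energy at B3LYP-D3(BJ)/def2-SVP in the gas phase, in electronic energy, between the minima at the two ends of the path.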